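`O=[N:4][CH2:5][CH:2]=[O:3]`

How does the barrier of this nitroso shift respond when the hydrogen on C2 is replaced by a hydroxy group?

Let us begin with what the drawings show. In `[O:3]=[CH:2][CH2:5][N:4]=O` a nitroso group sits on the methylene carbon C5, and C5 is joined to the carbonyl carbon C2, which carries O3 and a hydrogen. `O=[N:4][CH2:5][C:2](=[O:3])O` has the same skeleton, with a hydroxy group on C2 where the hydrogen stood. The products are `[CH2:5]=[CH:2][O:3][N:4]=O` and `[CH2:5]=[C:2](O)[O:3][N:4]=O`. To get there, N4-O3 forms and C5-N4 breaks, while C5-C2 rises to a double bond and C2-O3 drops to a single bond. At the transition state the reacting atoms C5, C2, O3 and N4 form a ring of four atoms. The group that varies stands on C2, an atom next to both C5 and O3. Neither N4-O3 nor C5-N4 touches C2 itself.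

What should the swap do? The forecaster reasoned that a hydroxy group on a carbonyl carbon would donate its lone pair into the carbonyl and stabilise the reactant. It reasoned that this donation would compete with the transition state, where charge should gather on C5 and flow toward O3. The forecaster argued that the carbonyl of the hydroxy member would accept that charge less well. It also expected the hydroxy product to give up the stabilisation present in the reactant. Both effects should push the same way, and the hydrogen member should have the lower barrier. The forecaster also guessed a size for the gap between the two barriers.

The level is ωB97M-V/def2-TZVP//B3LYP-D3(BJ)/def2-SVP in the gas phase and the energies are given in electronic energy, unless something else is named; a barrier is counted from the minimum at the reactant end of the path. On the order of the two members, the blind forecast that the hydrogen member would have the lower barrier holds: the barrier in electronic energy above the minimum at the reactant end of the path at ωB97M-V/def2-TZVP//B3LYP-D3(BJ)/def2-SVP in the gas phase for the hydroxy member, 35.5 kcal/mol, is higher than that for the hydrogen member, 31.9 kcal/mol. The blind forecast of 3.0 kcal/mol for the gap by which the hydrogen member would lie below the other, both barriers taken in electronic energy above the minimum at the reactant end of the path at ωB97M-V/def2-TZVP//B3LYP-D3(BJ)/def2-SVP in the gas phase, came out 0.6 kcal/mol too small, which counts as a hit. Going from the hydrogen member to the hydroxy member, the barrier in electronic energy above the minimum at the reactant end of the path at ωB97M-V/def2-TZVP//B3LYP-D3(BJ)/def2-SVP in the gas phase of the hydroxy member lies 3.6 kcal/mol above that of the hydrogen member.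

Now we open up each transition state and follow its bonds one at a time. By bond order is meant the Wiberg bond order in the IAO basis, at B3LYP-D3(BJ)/def2-SVP. The group stands on C2, bonded to C5. The next bond to ask about is C5-N4, the one that breaks. Here the share of its change in bond order that C5-N4 has made at the transition state of the hydrogen member, 61%, is smaller than that at the transition state of the hydroxy member, 73%. The other neighbour of C2 is O3, the atom that takes up N4. For the new bond at that oxygen, the share of its change in bond order that N4-O3 has made at the transition state of the hydroxy member, 54%, is larger than that at the transition state of the hydrogen member, 38%. Taking both bonds at once, the mean share of their change in bond order that the two forming and breaking bonds have made at the transition state of the hydroxy member, 63%, is larger than that at the transition state of the hydrogen member, 50%. For position along the path, the transition state of the hydrogen member is central, and the transition state of the hydroxy member is late.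

How evenly do the two bonds change? In the calculation, the synchronicity at the transition state of the hydroxy member, 0.85, is larger than that at the transition state of the hydrogen member, 0.77. Where does each step end? Each runs to the product drawn above, and the reaction energy in electronic energy between the minima at the two ends of the path at ωB97M-V/def2-TZVP//B3LYP-D3(BJ)/def2-SVP in the gas phase for the hydrogen member, 11.3 kcal/mol, is lower than that for the hydroxy member, 24.8 kcal/mol.

And with the method used for the geometries? The hydrogen member comes to a barrier of 22.9 kcal/mol in electronic energy above the minimum at the reactant end of the path at B3LYP-D3(BJ)/def2-SVP in the gas phase for the hydrogen member. The hydroxy member comes to a barrier of 27.0 kcal/mol in electronic energy above the minimum at the reactant end of the path at B3LYP-D3(BJ)/def2-SVP in the gas phase for the hydroxy member.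

Does the share of its change in bond order made by C5-N4 go along with the barrier in this pair?

In this pair the lower barrier in electronic energy above the minimum at the reactant end of the path at ωB97M-V/def2-TZVP//B3LYP-D3(BJ)/def2-SVP in the gas phase goes with the smaller share of its change in bond order that C5-N4 has made at the transition state.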